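`CCC[C:9]#[N+:10][CH-:5][C:2](C)=[C:7](C)[CH3:1]`

The bonds to be made and broken are H1-C9, which forms, and H1-C1, which breaks, in `CCC[C:9]#[N+:10][CH-:5][C:2](C)=[C:7](C)[CH3:1]>>CCC/[CH:9]=[N:10]/[CH:5]=[C:2](/C)[C:7](C)=[CH2:1]`. The step drawn here, read from left to right, is a [1,6] shift of hydrogen from a methyl group, cis to the dipole on the far carbon of the vinyl group, to the nitrile carbon of a C-vinyl nitrile ylide, giving a 2-azatriene. The reactant, `CCC[C:9]#[N+:10][CH-:5][C:2](C)=[C:7](C)[CH3:1]`, is an overall neutral molecule drawn with a positive charge on N10 and a negative charge on C5, which carries one hydrogen. N10 has a triple bond to C9, and C9 carries a propyl group. C5 is joined to C2, which bears a methyl group and a double bond to C7. C7 bears a methyl group of its own as well as C1, the methyl carbon that holds H1. The atoms C1, C7, C2, C5, N10 and C9 make up an open chain, and H1 passes from one end of it to the other. C1 is left with two hydrogens, and C1-C7 rises to a double bond. C7-C2 drops to a single bond, and C2-C5 rises to a double bond. C9 now carries the former H1 and the propyl group and has a double bond to N10. The product, `C=C(C)/C(C)=C\N=C\CCC`, bears no formal charge. The level is B3LYP-D3(BJ)/def2-SVP throughout, and the kind of energy is electronic; a barrier is counted from the reactant at its lowest located minimum; nothing was optimised in a solvent model: the gas-phase geometries are kept, and the energy in such a model is computed on them as they are. The barrier of this step is 12.2 kcal/mol in a conductor-like polarizable continuum model of acetonitrile, 13.0 kcal/mol in the SMD (solvation model based on density) continuum model of acetonitrile, a shift of +0.8 kcal/mol with the change of model. With 166 steps of this class counted, eight of ten shifts lie from +0.5 kcal/mol to +0.8 kcal/mol, around a median of +0.6 kcal/mol; this step, itself counted, lies at the upper edge of that span. As for a further step of this class, add 0.6 kcal/mol to its barrier in the conductor-like model of acetonitrile to estimate the one in the SMD model of acetonitrile, the margin being 0.2 kcal/mol (so far does the span reach from its median); the margin tells how well the one model's barrier can stand in for the other's, nothing on either model's accuracy. Worked through for this step, 12.2 kcal/mol plus 0.6 kcal/mol equals 12.8 kcal/mol, and the calculation in the SMD model of acetonitrile has 13.0 kcal/mol, so that 0.2 kcal/mol lies between the two, inside the margin; had nothing been added, 0.8 kcal/mol would lie between the two.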